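What happens to the atoms when this diazo compound meets this imine, and how high is the barrier of the step?

Begin with the groups at the reacting atoms, in the reaction as drawn: `COC(=O)[CH:9]=[N+:5]=[N-:1].C[N:6]=[CH2:3]>>COC(=O)[C@@H:9]1[N:5]=[N:1][N:6](C)[CH2:3]1`. As drawn, from left to right, this step is a 1,3-dipolar cycloaddition of a diazo compound to an imine.

In `COC(=O)[CH:9]=[N+:5]=[N-:1]` the carbon C9 carries one hydrogen and a methyl ester group, attached through its carbonyl carbon. C9 is doubly bonded to N5, and N5 is doubly bonded to N1, the terminal atom of the chain. N5 bears a formal positive charge and N1 a formal negative charge. These three atoms make up the diazo unit, with C9 and N1 as its two ends.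

In `[CH2:3]=[N:6]C` a double bond joins N6 and C3. N6 carries a methyl group, and C3 is a methylene end with two hydrogens. This molecule has no formal charges.

Two bonds form, one at each end of the diazo unit. The new bond C9-C3 joins the two carbons, and the new bond N1-N6 joins the two nitrogens. C9-N5 drops to a single bond, and C3-N6 drops to a single bond. The link between N5 and N1 is drawn double on both sides.

What is new in `COC(=O)[C@H:9]1[CH2:3][N:6](C)[N:1]=[N:5]1` is a ring of five atoms, closed by those two bonds. C9 now bears its hydrogen, the ester group, C3 and N5, and it is drawn as a stereocentre. The formal charges of N5 and N1 are gone.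

On geometries from B3LYP-D3(BJ)/def2-SVP throughout: electronic energies in the gas phase, with barriers from the separated molecules. From B3LYP-D3(BJ)/def2-SVP to B3LYP-D3(BJ)/def2-TZVP this step's barrier goes from 18.2 kcal/mol to 21.0 kcal/mol: by +2.8 kcal/mol. That move has a median of +3.2 kcal/mol in its class (46 steps computed alike) and runs from +2.3 kcal/mol to +4.9 kcal/mol in eight of ten: this step lies inside that span. What to allow for on a next step of this class computed alike: 1.7 kcal/mol around the barrier at B3LYP-D3(BJ)/def2-SVP with the class's median added, as in eight of ten or more of these steps. This step's own sum, 21.4 kcal/mol, misses its barrier at B3LYP-D3(BJ)/def2-TZVP by 0.4 kcal/mol: within the allowance; with nothing added the two barriers lie 2.8 kcal/mol apart; this step is one of the 46 steps counted.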